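I begin with the drawing: `F[C:6](/[CH:8]=[CH:7]/COC[CH:1]=[CH2:9])=[CH2:5]>>F[C:6]1=[CH:8][C@@H:7]2COC[C@@H:1]2[CH2:9][CH2:5]1`. Fluorine sits on C6. C6 also carries the methylene end C5 through a double bond, and a single bond joins it to C8. C8 is double-bonded to C7. From C7 a chain of methylene, oxygen and methylene runs to C1. C1 is double-bonded to the terminal carbon C9, and C9 carries only hydrogens.

As drawn, from left to right, this step is an intramolecular Diels-Alder reaction.

Now the bonds. C7-C1 forms. C5-C9 forms. C8-C6 rises to a double bond. C7-C8 drops to a single bond, C6-C5 drops to a single bond, and C1-C9 drops to a single bond. The product has a five-membered ring holding the oxygen, fused to a six-membered ring. The saddle point I follow has a cis ring fusion.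

How high is the climb? The forecaster reasoned that the fluorine on C6 would only mildly perturb the diene. It reasoned that the dienophile would bring no activation of its own. The forecaster thought the reaction would rely on the tether. The forecaster judged that the lost diene conjugation would still cost energy. And the end of the path? The forecaster reasoned that trading pi bonds for sigma bonds would be strongly exothermic.

Now I need a convention. Unless the sentence names something else, read every energy as electronic energy at ωB97M-V/def2-TZVP on geometries from B3LYP-D3(BJ)/def2-SVP in the gas phase and every barrier as measured from the reactant at its lowest located minimum.

I take the barrier first. The calculation gives a barrier of 27.5 kcal/mol above the reactant at its lowest located minimum, in electronic energy at ωB97M-V/def2-TZVP//B3LYP-D3(BJ)/def2-SVP in the gas phase. The blind forecast of 25.0 kcal/mol for the barrier in electronic energy above the reactant at its lowest located minimum at ωB97M-V/def2-TZVP//B3LYP-D3(BJ)/def2-SVP in the gas phase proved 2.5 kcal/mol too low.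

From where do I count? The reactant at its lowest located minimum is one start. The minimum at the reactant end of the path is another. That second start gives a barrier of 23.6 kcal/mol above the minimum at the reactant end of the path, in electronic energy at ωB97M-V/def2-TZVP//B3LYP-D3(BJ)/def2-SVP in the gas phase.

Next I keep the geometries and change the level. On the geometries optimised at B3LYP-D3(BJ)/def2-SVP, the saddle point's and those of the minima on both sides, the barrier in electronic energy above the reactant at its lowest located minimum in the gas phase comes to 22.9 kcal/mol at B3LYP-D3(BJ)/def2-SVP, 24.5 kcal/mol at M06-2X/6-31G(d), 21.7 kcal/mol at PBE0-D3(BJ)/def2-TZVP and 27.5 kcal/mol at ωB97M-V/def2-TZVP. I set two of these beside the level of the geometries. Set against B3LYP-D3(BJ)/def2-SVP, M06-2X/6-31G(d)//B3LYP-D3(BJ)/def2-SVP raises the barrier, counted from the reactant at its lowest located minimum, by 1.6 kcal/mol; both barriers are in electronic energy in the gas phase. Set against B3LYP-D3(BJ)/def2-SVP, PBE0-D3(BJ)/def2-TZVP//B3LYP-D3(BJ)/def2-SVP lowers the barrier, counted from the reactant at its lowest located minimum, by 1.2 kcal/mol; both barriers are in electronic energy in the gas phase.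

Solvent comes last. I take the continuum models one at a time. At B3LYP-D3(BJ)/def2-SVP, in electronic energy, a conductor-like polarizable continuum model of acetonitrile in place of the gas phase moves the barrier, counted from the reactant at its lowest located minimum, by 0.3 kcal/mol: the two values count as about the same. Then, at B3LYP-D3(BJ)/def2-SVP, in electronic energy, the SMD (solvation model based on density) continuum model of acetonitrile in place of the gas phase moves the barrier, counted from the reactant at its lowest located minimum, by 0.7 kcal/mol: the two values count as about the same. I move to the other solvent. At B3LYP-D3(BJ)/def2-SVP, in electronic energy, a conductor-like polarizable continuum model of toluene in place of the gas phase moves the barrier, counted from the reactant at its lowest located minimum, by 0.2 kcal/mol: the two values count as about the same. Then, at B3LYP-D3(BJ)/def2-SVP, in electronic energy, the SMD (solvation model based on density) continuum model of toluene in place of the gas phase moves the barrier, counted from the reactant at its lowest located minimum, by 0.4 kcal/mol: the two values count as about the same.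

Where does the step go? The step shows a reaction energy that comes to -41.4 kcal/mol between the minima at the two ends of the path, in electronic energy at B3LYP-D3(BJ)/def2-SVP in the gas phase. The calculation adds a reaction energy that comes to -44.0 kcal/mol between the minima at the two ends of the path, in electronic energy at ωB97M-V/def2-TZVP//B3LYP-D3(BJ)/def2-SVP in the gas phase. My final count yields a reaction energy that comes to -40.1 kcal/mol between the reactant and the product, each at its lowest located minimum, in electronic energy at ωB97M-V/def2-TZVP//B3LYP-D3(BJ)/def2-SVP in the gas phase. The blind forecast of -42.0 kcal/mol for the reaction energy in electronic energy between the reactant and the product, each at its lowest located minimum at ωB97M-V/def2-TZVP//B3LYP-D3(BJ)/def2-SVP in the gas phase proved 1.9 kcal/mol too low, which counts as a hit.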